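Student: When somebody quotes "the barrier" for this cycloaddition, which number is meant?

Tutor: Look at the drawn structures before any number. The diene `[CH2:1]=[CH:9]/[CH:8]=[CH:4]/C` carries a methyl group on C4, and its other end, C1, is a plain methylene end. In `CO/[CH:2]=[CH:3]/[N+](=O)[O-]` the methoxy group sits on C2 and the nitro group on C3. C1-C2 forms and C4-C3 forms, so a six-membered carbon ring closes, giving `CO[C@@H:2]1[CH2:1][CH:9]=[CH:8][C@@H:4](C)[C@H:3]1[N+](=O)[O-]`. C9-C8 rises to a double bond, and C1-C9, C8-C4 and C2-C3 drop to single bonds.

From these structures alone, the forecaster reasoned that the nitro group would make the climb easier than for a plain diene and alkene. It reasoned that the methoxy group would give part of this back. The diene was also expected to pay for the shape it needs to react, and the methyl group at the reacting end was expected to add to the cost. For the reaction energy, the forecaster reasoned that trading two pi bonds for two sigma bonds should release a great deal. It thought that neighbouring substituents on the new ring and the lost conjugation of the alkene would trim that release.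

Now a convention is needed: energies are given in electronic energy at ωB97M-V/def2-TZVP//B3LYP-D3(BJ)/def2-SVP in the gas phase, unless something else is named, and a barrier is counted from the separated molecules. For the endo saddle point the calculation finds a barrier of 21.6 kcal/mol in electronic energy above the separated molecules at ωB97M-V/def2-TZVP//B3LYP-D3(BJ)/def2-SVP in the gas phase. On that height, the blind forecast of 17.0 kcal/mol for the barrier in electronic energy above the separated molecules at ωB97M-V/def2-TZVP//B3LYP-D3(BJ)/def2-SVP in the gas phase was 4.6 kcal/mol too low. The product side comes out with a -43.2 kcal/mol reaction energy in electronic energy between the separate, relaxed molecules of the two sides at ωB97M-V/def2-TZVP//B3LYP-D3(BJ)/def2-SVP in the gas phase. The blind forecast of -38.0 kcal/mol for the reaction energy in electronic energy between the separate, relaxed molecules of the two sides at ωB97M-V/def2-TZVP//B3LYP-D3(BJ)/def2-SVP in the gas phase was 5.2 kcal/mol too high.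

That was one kind of energy, so let us walk through the others. As a start, going from electronic energy to electronic energy with zero-point energy at B3LYP-D3(BJ)/def2-SVP in the gas phase raises the barrier, counted from the separated molecules, by 1.4 kcal/mol. Next, going from electronic energy to enthalpy at B3LYP-D3(BJ)/def2-SVP in the gas phase moves the barrier, counted from the separated molecules, by 0.6 kcal/mol, which counts as about the same. The free energy of activation is the free energy of the transition state minus that of the chosen starting point, and it is the quantity that enters a rate expression. The same saddle point shows a barrier of 36.6 kcal/mol in free energy (harmonic, 1 atm) above the separated molecules at ωB97M-V/def2-TZVP//B3LYP-D3(BJ)/def2-SVP in the gas phase. Changing the standard state gives a barrier of 34.7 kcal/mol in free energy (harmonic, 1 M) above the separated molecules at ωB97M-V/def2-TZVP//B3LYP-D3(BJ)/def2-SVP in the gas phase. Treating the low modes differently leaves a barrier of 35.2 kcal/mol in free energy (low modes after Grimme, 1 M) above the separated molecules at ωB97M-V/def2-TZVP//B3LYP-D3(BJ)/def2-SVP in the gas phase.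

Finally, from where do we count? The two partners can form a complex, and from there the calculation has a barrier of 23.7 kcal/mol in electronic energy above the complex of the two partners at ωB97M-V/def2-TZVP//B3LYP-D3(BJ)/def2-SVP in the gas phase.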